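Start with the groups you can read off the drawing of this reaction: `CCO[C:4](=[O:1])[C@H:7](C)[Si:5](C)(C)C>>CCO/[C:4]([O:1][Si:5](C)(C)C)=[CH:7]\C`. On the left you have an ethyl ester, and C4 is its carbonyl carbon: it bears the doubly bonded O1, an ethoxy group and C7. And what sits on C7? A hydrogen, a methyl group, C4 and the silicon atom Si5, which carries three methyl groups of its own. That makes four different groups on C7, and the drawing gives C7 a defined configuration. The step drawn here, read from left to right, is a 1,3-shift of a silyl group from carbon to oxygen.

Which atoms take part? Follow the chain from the silicon: Si5, C7, C4, O1. You will need all four of them, and you can take the changes one at a time. The Si5-O1 bond forms. The Si5-C7 bond breaks. What about the two bonds in between? C7-C4, a single bond on the left, rises to a double bond. C4-O1, a double bond on the left, drops to a single bond.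

And what stays in place? The ethoxy group stays on C4, the hydrogen and the methyl group stay on C7, and the three methyl groups stay on Si5. What, then, is new on the right, in `C/[CH:7]=[C:4](\OCC)[O:1][Si:5](C)(C)C`? The carbonyl group is gone: C4 now bears two singly bonded oxygens, and C7 is a doubly bonded carbon with its hydrogen and methyl group, no longer a stereocentre.

The geometries come from B3LYP-D3(BJ)/def2-SVP; the barriers, electronic energies in the gas phase, count from the reactant at its lowest located minimum. This step's barrier reads 37.9 kcal/mol at B3LYP-D3(BJ)/def2-SVP and 36.3 kcal/mol at B3LYP-D3(BJ)/def2-TZVP, a move by -1.6 kcal/mol. Among the 118 steps of its class computed alike the median move is -1.6 kcal/mol; between -2.1 kcal/mol and -1.2 kcal/mol lie eight of ten: this step lies inside that span. A next step of this class computed alike: its barrier at B3LYP-D3(BJ)/def2-SVP plus the class's median, give or take 0.5 kcal/mol, is what to expect at B3LYP-D3(BJ)/def2-TZVP: it held in eight of ten or more of these steps. On this step itself 37.9 kcal/mol with the median added gives 36.3 kcal/mol, 0.0 kcal/mol from the 36.3 kcal/mol at B3LYP-D3(BJ)/def2-TZVP: within that allowance; without the median added the miss is 1.6 kcal/mol; this step is one of the 118 steps counted.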